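In `COC(=O)O[C:4]1=[CH:2][C@:8](C)([C:7](C)=O)[CH:6]=[CH:1]1>>COC(=O)O[C:4]1=[CH:1][CH:6]=[C:8](C)[C@H:2]1[C:7](C)=O`, C7-C2 forms and C7-C8 breaks. As drawn, from left to right, this step is a [1,5]-sigmatropic shift of an acyl group around a cyclopentadiene ring. The reactant `COC(=O)O[C:4]1=[CH:2][C@:8](C)([C:7](C)=O)[CH:6]=[CH:1]1` has a five-membered carbon ring, whose atoms run C4, C2, C8, C6 and C1 as drawn, with C1 bonded back to C4. Its two ring double bonds are C2-C4 and C1-C6. C8 stands between C2 and C6 and is the sole ring atom that bears no hydrogen and has no ring double bond. It is a stereocentre and carries two substituents: a methyl group and an acetyl group. The acetyl group is attached through its carbonyl carbon C7, which also bears the carbonyl oxygen and a methyl group of its own. C4 carries a methoxycarbonyloxy group through an oxygen atom, and none of the bonds of that group change. C2, C6 and C1 each bear one hydrogen. C2 is a direct ring neighbour of C8, so the acetyl group ends up on an adjacent ring atom, with C7 still bearing its oxygen and methyl group. In the same step, C2-C4 drops to a single bond and C1-C6 drops to a single bond, while C8-C6 rises to a double bond and C4-C1 rises to a double bond. In the product `COC(=O)O[C:4]1=[CH:1][CH:6]=[C:8](C)[C@H:2]1[C:7](C)=O`, C2 is the new stereocentre and bears one hydrogen and the acetyl group, C8 bears the methyl group as its one substituent on the new C8-C6 double bond, and the methoxycarbonyloxy group on C4 now stands on the new C4-C1 double bond. Barriers from the reactant at its lowest located minimum, in electronic energy, in the gas phase, on geometries optimised at B3LYP-D3(BJ)/def2-SVP. The barrier of this step: 26.5 kcal/mol at B3LYP-D3(BJ)/def2-SVP; 30.0 kcal/mol at ωB97M-V/def2-TZVP; the move, +3.5 kcal/mol. The class's own record, 136 steps computed alike: a median move of +2.2 kcal/mol, eight of ten from 0.0 kcal/mol to +3.3 kcal/mol: this step lies over the upper end of that span. For a next step of this class computed alike: add the class's median to the barrier at B3LYP-D3(BJ)/def2-SVP and allow for 2.2 kcal/mol: in eight of ten or more of these steps the sum lay that near the barrier at ωB97M-V/def2-TZVP. For this step the sum is 28.7 kcal/mol and the barrier at ωB97M-V/def2-TZVP 30.0 kcal/mol: 1.3 kcal/mol apart, within the allowance; the allowance is the longer of the span's two sides, so a step beyond the span's nearer end can still lie within the allowance; taken as it is, the barrier at B3LYP-D3(BJ)/def2-SVP misses that at ωB97M-V/def2-TZVP by 3.5 kcal/mol; this step is itself among the 136 steps counted.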